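Bonds to make in `[CH2:6]=[O+:8][O-:1].CC(=O)O[C:4]1=[CH:2]CCC1>>CC(=O)O[C@:4]12CCC[C@H:2]1[O:1][O:8][CH2:6]2`: C6-C4 and O1-C2. Nothing is drawn as broken outright. C6-O8 drops to a single bond. C4-C2 drops to a single bond. The step drawn here, read from left to right, is a 1,3-dipolar cycloaddition of a carbonyl oxide to an alkene. The group on the reacting carbon of the ring sits under the dipole's middle atom, and the ring that holds the reacting double bond points away from that atom.

I read the partners off the drawing. `[CH2:6]=[O+:8][O-:1]` is a chain of three atoms: C6, O8, O1. O8 carries the positive charge. O1 carries the negative charge. C6 is a methylene end with two hydrogens. `CC(=O)O[C:4]1=[CH:2]CCC1` holds the double bond between C4 and C2. C4 carries the ester oxygen. C2 carries one hydrogen. The alkene lies in a five-membered ring. The three remaining ring carbons are drawn alike on both sides, and so is the ester group.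

Now the other side: `CC(=O)O[C@:4]12CCC[C@H:2]1[O:1][O:8][CH2:6]2`. C6 is bonded to C4 and to O8. O1 is bonded to C2 and to O8. The new ring runs through C4, C2, O1, O8 and C6. The two rings of this molecule share C4-C2. C4 has four neighbours: the ester oxygen, C2, C6 and a ring carbon. C2 has four as well: C4, O1, a ring carbon and its hydrogen. The drawing carries no formal charge on O1 or O8 here.

That settles the drawing. I turn to the path and fix my terms: the level is B3LYP-D3(BJ)/def2-SVP in the gas phase and the energies are given in electronic energy, unless something else is named; a barrier is counted from the complex of the two partners. Also, the bond orders are of Wiberg's kind, in the IAO basis. The path has a single stage.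

I take the four atoms C6, C4, O1 and C2: at 2% of the stretch of the path in which the bonds change the electronic energy at B3LYP-D3(BJ)/def2-SVP in the gas phase is 1.1 kcal/mol above the complex of the two partners, with C6-C4 at 2.78 Å (bond order 0.07), O1-C2 at 2.61 Å (0.07).

Where does the transition state lie? The transition state lies at 30% of the stretch of the path in which the bonds change.

How high does it stand? The calculation gives a barrier of 2.6 kcal/mol in electronic energy above the complex of the two partners at B3LYP-D3(BJ)/def2-SVP in the gas phase. Beside it comes a barrier of 4.9 kcal/mol in electronic energy above the complex of the two partners at ωB97M-V/def2-TZVP//B3LYP-D3(BJ)/def2-SVP in the gas phase.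

How far have the bond changes come at the transition state? Judged by how far the bond changes have come at the transition state, 19% on average (under 40% early, over 60% late), the transition state is early; the per cent of the stretch says where it lies on the way, which is another measure.

Back to the same four atoms, C6, C4, O1 and C2: at 51% of the stretch of the path in which the bonds change the electronic energy at B3LYP-D3(BJ)/def2-SVP in the gas phase is 1.5 kcal/mol below the complex of the two partners, with C6-C4 at 2.16 Å (bond order 0.48), O1-C2 at 2.13 Å (0.43).

I note that the point at 51% of that stretch is not the path's end: its energy stands 59.7 kcal/mol above the minimum at the product end of the path. For the step as a whole, the calculation gives a reaction energy in electronic energy between the minima at the two ends of the path at B3LYP-D3(BJ)/def2-SVP in the gas phase that comes to -61.2 kcal/mol.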